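`N#Cc1ccc([C@@:3]2(c3ccccc3)[CH2:9][C:1](=O)[O:2]2)cc1`

Which bonds have to be made and broken here, and between which labelled atoms? You read C9-C1 and C3-O2 off the step as drawn: `N#Cc1ccc([C@@:3]2(c3ccccc3)[CH2:9][C:1](=O)[O:2]2)cc1>>N#Cc1ccc([C:3](c2ccccc2)=[CH2:9])cc1.O=[C:1]=[O:2]`. As drawn, from left to right, this step is a loss of carbon dioxide from a beta-lactone ([2+2] cycloreversion to an alkene). What is the reactant made of? Its four-membered ring holds C3, C9, C1 and O2: C3 is bonded to C9, C9 to C1, C1 to O2, and O2 back to C3. C1 is the carbonyl carbon of the lactone, with O2 as its ring oxygen and a further oxygen double-bonded to it outside the ring. C9 is a methylene carbon with two hydrogens. What sits on C3? Beyond O2 and C9 it carries two aryl groups, a plain phenyl ring and a phenyl ring with a cyano group para to C3, and the drawing marks C3 as a stereocentre. And on the product side? Two separate molecules stand there. One is carbon dioxide, built from C1, O2 and the carbonyl oxygen of the lactone. The other is an alkene, in which C3 bears both aryl groups and C9 is a methylene end; the drawing gives C3 no stereo mark there. Which bonds are gone? C9-C1 breaks, and C3-O2 breaks, which opens the ring. Which bonds are new? No new pair of atoms is joined on the product side. Instead, two bonds of the ring change their drawn order: C9-C3 rises to a double bond, and O2-C1 rises to a double bond. Electronic energies in the gas phase are used throughout; a reaction energy is the difference between the separate, relaxed molecules of the two sides; both levels are run on one set of geometries, from B3LYP-D3(BJ)/def2-SVP. From M06-2X/def2-TZVP to ωB97M-V/def2-TZVP this step's reaction energy goes from -13.7 kcal/mol to -11.1 kcal/mol: the reaction energy shifts by +2.6 kcal/mol. Over 172 counted steps of this class, the median shift is +1.9 kcal/mol, with eight of ten between +1.2 kcal/mol and +2.3 kcal/mol; this step is among those counted and lies over that span. For a further step of this class, add 1.9 kcal/mol to the value at M06-2X/def2-TZVP, and the result estimates that step's reaction energy at ωB97M-V/def2-TZVP, usually to within 0.7 kcal/mol (how far that span reaches from its median); such a margin covers the move from one level to the other and says nothing of the error left at the second. Applied to this step, the rule turns -13.7 kcal/mol into -11.8 kcal/mol (plus 1.9 kcal/mol), against -11.1 kcal/mol at ωB97M-V/def2-TZVP; the two values lie 0.7 kcal/mol apart, inside the margin; a step beyond the span's end nearer the median can still lie inside the margin, which is the span's longer side.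

How often such an estimate holds was counted on some computed cases of the class; for further cases it may hold less often.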